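As a chemist who makes molecules, I want to know which bonds have to move and what that costs. I start at the reactant end of the path, with the two partners as drawn: the carbonyl oxide `C[C:7](C)=[O+:4][O-:6]` and the thiol `COCC[SH:3]`. The whole step is drawn as `C[C:7](C)=[O+:4][O-:6].COCC[SH:3]>>COCC[S:3][C:7](C)(C)[O:4][OH:6]`.

As drawn, from left to right, this step is an addition of the S-H bond of a single thiol molecule across a carbonyl oxide, computed in the gas phase.

In the carbonyl oxide, C7 carries two methyl groups and a double bond to O4; O4 has a formal positive charge and is joined to O6, which has a formal negative charge. In the thiol, S3 carries H3 and a two-carbon chain that ends in a methoxy group. That methoxy end comes through the drawing untouched. Comparing the two sides, two bonds form and one breaks: C7-S3 forms, O6-H3 forms and S3-H3 breaks. C7-O4 drops to a single bond. On the product side, C7 carries four single bonds, to the two methyl groups, to S3 and to O4, and O6 carries the former H3.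

For the numbers to come, the level is B3LYP-D3(BJ)/def2-SVP in the gas phase, the energies are given in electronic energy and a barrier is counted from the complex of the two partners, unless something else is named. Alongside that, the charges are IAO charges and the bond orders are of Wiberg's kind, in the IAO basis.

The atoms to watch are H3, S3 and C7. Once 26% of the stretch of the path in which the bonds change lies behind, the electronic energy at B3LYP-D3(BJ)/def2-SVP in the gas phase has come to 3.5 kcal/mol above the complex of the two partners; C7-S3 measures 2.70 Å (bond order 0.20), O6-H3 measures 1.62 Å (0.18), S3-H3 measures 1.43 Å (0.79).

Where does the transition state lie? The transition state lies at 31% of the stretch of the path in which the bonds change. How high does it stand? The calculation finds a barrier that comes to 3.6 kcal/mol in electronic energy above the complex of the two partners at B3LYP-D3(BJ)/def2-SVP in the gas phase. Beside it stands a barrier that comes to 5.9 kcal/mol in electronic energy above the complex of the two partners at ωB97M-V/def2-TZVP//B3LYP-D3(BJ)/def2-SVP in the gas phase.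

How far have the bonds come at that point? Early or late is judged here by the bond orders: on average the three forming and breaking bonds have come 25% of their way at the transition state (early under 40%, late over 60%), which makes it early; the place on the way, in per cent of the stretch, is a second measure. How do O6-H3 and S3-H3 compare there? At the transition state, O6-H3 and S3-H3 are about equally far along.

Do those two bonds change together or one after the other? Along the path O6-H3 and S3-H3 change together. The path has a single stage.

How far along the path does each of the three bonds make its change? C7-S3 has made half of its change by 42% of the stretch of the path in which the bonds change; O6-H3 has made half of its change by 38% of that stretch; S3-H3 has made half of its change by 38% of that stretch.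

Beyond the transition state, S3, H3 and C7 are the atoms to look at once more. Once 99% of the stretch of the path in which the bonds change lies behind, the electronic energy at B3LYP-D3(BJ)/def2-SVP in the gas phase has come to 25.4 kcal/mol below the complex of the two partners; C7-S3 measures 1.99 Å (bond order 0.88), O6-H3 measures 0.99 Å (0.78), S3-H3 measures 2.20 Å (0.10).

The point at 99% of that stretch is not the path's end: its energy stands 3.4 kcal/mol above the minimum at the product end of the path. Overall, this step comes with a reaction energy that comes to -28.8 kcal/mol in electronic energy between the minima at the two ends of the path at B3LYP-D3(BJ)/def2-SVP in the gas phase.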